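Which bonds have to be made and broken? In `CC(C)C[S@@:5](=O)[O:2][CH2:3][C:1]#[CH:4]>>CC(C)C[S:5](=O)([CH:4]=[C:1]=[CH2:3])=[O:2]`, C4-S5 forms and C3-O2 breaks.

As drawn, from left to right, this step is a [2,3] rearrangement of a propargyl sulfinate to an allenyl sulfone.

What sits at the reacting atoms of the reactant, `[CH:4]#[C:1][CH2:3][O:2][S@:5](=O)CC(C)C`? S5 is a stereocentre as drawn, and it bears a doubly bonded oxygen, an isobutyl group and O2. O2 joins S5 to C3, a methylene carbon. C3 carries C1, and C1 is triple-bonded to C4, the terminal alkyne carbon with its one hydrogen.

Which other bonds differ in the drawing? O2-S5 rises to a double bond. C4-C1 drops to a double bond, and C1-C3 rises to a double bond.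

What ring belongs to the step? At the saddle point the reacting atoms form a ring of five atoms: S5, O2, C3, C1 and C4.

What is new in the product, `[CH2:3]=[C:1]=[CH:4][S:5](=O)(=[O:2])CC(C)C`? S5 now bears two doubly bonded oxygens and the carbon C4, and C4, C1 and C3 make up an allene that ends in a methylene group at C3.

Both barriers are electronic energies in the gas phase, counted from the reactant at its lowest located minimum, on geometries from B3LYP-D3(BJ)/def2-SVP.

The barrier of this step: 34.3 kcal/mol at B3LYP-D3(BJ)/def2-SVP; 27.8 kcal/mol at B3LYP-D3(BJ)/def2-TZVP; the move, -6.5 kcal/mol.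

In its class 85 steps are computed alike, median move -6.2 kcal/mol; the middle eight tenths reach from -7.2 kcal/mol to -5.6 kcal/mol: this step lies inside that span.

For a next step computed alike, put the B3LYP-D3(BJ)/def2-TZVP barrier at the B3LYP-D3(BJ)/def2-SVP barrier plus the class's median, allowance 1.0 kcal/mol: in eight of ten cases or more a counted step stayed within the allowance.

Left as they are, this step's two barriers are 6.5 kcal/mol apart; counting the median in, the sum is 28.1 kcal/mol, the distance 0.3 kcal/mol: within the allowance.

The 85 steps counted include this step.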